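In the reaction `Cl[C:9]([CH:8]=[CH2:6])=[CH2:4].CC/[CH:2]=[N:5]/C>>CC[C@@H:2]1[CH2:6][CH:8]=[C:9](Cl)[CH2:4][N:5]1C`, a chlorine atom sits on C9 of the diene, next to the methylene end C4. The other methylene end, C6, is joined to C8, which carries one hydrogen. On the imine, an ethyl group sits on C2 and a methyl group on N5, the two ends of the carbon-nitrogen double bond. As drawn, from left to right, this step is a hetero-Diels-Alder reaction of a diene with a heterodienophile. Two bonds form, C6-C2 and C4-N5, and a ring of six atoms closes. C2-N5, C6-C8 and C9-C4 each drop to a single bond, and C8-C9 rises to a double bond.

How high should the barrier be, and how much energy should the step give back? The forecaster reasoned that the imine would be a poor heterodienophile because nothing on its carbon-nitrogen double bond would withdraw electrons. The chlorine on C9 was expected to do little for the orbital gap. Without a catalyst the step should then face a barrier above that of an all-carbon case with a simple alkene. The reaction should be strongly downhill because two strong sigma bonds would replace two weaker pi bonds. The forecaster judged that it would be less so than a purely hydrocarbon case because the carbon-nitrogen pi bond lost would be comparatively strong.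

For the numbers that follow, the level is ωB97M-V/def2-TZVP//B3LYP-D3(BJ)/def2-SVP in the gas phase, the energies are given in electronic energy and a barrier is counted from the separated molecules, unless something else is named. The calculation finds a barrier of 24.1 kcal/mol above the separated molecules, in electronic energy at ωB97M-V/def2-TZVP//B3LYP-D3(BJ)/def2-SVP in the gas phase. The blind forecast of 28.0 kcal/mol for the barrier in electronic energy above the separated molecules at ωB97M-V/def2-TZVP//B3LYP-D3(BJ)/def2-SVP in the gas phase turned out 3.9 kcal/mol too high.

The same structures can also be taken to other levels of theory. On the geometries optimised at B3LYP-D3(BJ)/def2-SVP, the saddle point's and those of the minima on both sides, the barrier in electronic energy above the separated molecules in the gas phase comes to 18.2 kcal/mol at B3LYP-D3(BJ)/def2-SVP, 20.0 kcal/mol at M06-2X/6-31G(d), 19.0 kcal/mol at PBE0-D3(BJ)/def2-TZVP, 22.7 kcal/mol at ωB97X-D/6-311+G(d,p) and 24.1 kcal/mol at ωB97M-V/def2-TZVP. Three of these levels can be set beside the level of the geometries, one at a time. For the first, set against B3LYP-D3(BJ)/def2-SVP, M06-2X/6-31G(d)//B3LYP-D3(BJ)/def2-SVP raises the barrier, counted from the separated molecules, by 1.8 kcal/mol; both barriers are in electronic energy in the gas phase. For the second, set against B3LYP-D3(BJ)/def2-SVP, PBE0-D3(BJ)/def2-TZVP//B3LYP-D3(BJ)/def2-SVP moves the barrier, counted from the separated molecules, by 0.8 kcal/mol: the two values count as about the same; both barriers are in electronic energy in the gas phase. For the third, set against B3LYP-D3(BJ)/def2-SVP, ωB97X-D/6-311+G(d,p)//B3LYP-D3(BJ)/def2-SVP raises the barrier, counted from the separated molecules, by 4.5 kcal/mol; both barriers are in electronic energy in the gas phase.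

Where does the step lead? The path closes with a -33.5 kcal/mol reaction energy between the minima at the two ends of the path, in electronic energy at ωB97M-V/def2-TZVP//B3LYP-D3(BJ)/def2-SVP in the gas phase. The same path has a -32.6 kcal/mol reaction energy between the minima at the two ends of the path, in electronic energy at B3LYP-D3(BJ)/def2-SVP in the gas phase. The two sides show a -33.7 kcal/mol reaction energy between the separate, relaxed molecules of the two sides, in electronic energy at ωB97M-V/def2-TZVP//B3LYP-D3(BJ)/def2-SVP in the gas phase. The blind forecast of -30.0 kcal/mol for the reaction energy in electronic energy between the separate, relaxed molecules of the two sides at ωB97M-V/def2-TZVP//B3LYP-D3(BJ)/def2-SVP in the gas phase turned out 3.7 kcal/mol too high.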